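`C[C:3]#[N+:4][S-:7].CC(C)(C)[C:5]#[CH:8]>>CC(C)(C)[c:5]1[c:3](C)[n:4][s:7][cH:8]1`

`CCC[C:3]#[N+:4][S-:7].CC(C)(C)[C:5]#[CH:8]>>CCC[c:3]1[n:4][s:7][cH:8][c:5]1C(C)(C)C`

Taken from left to right as drawn, each of the two reactions is a 1,3-dipolar cycloaddition of a nitrile sulfide to an alkyne.

The methyl member and the propyl member share one alkyne: a terminal triple bond C5-C8, with a tert-butyl group on C5 and a hydrogen on C8. Its partner on the left-hand side is a nitrile sulfide, an open chain of C3, N4 and S7 with a triple bond C3-N4, a formal positive charge on N4 and a formal negative charge on S7. The right-hand side of each reaction is a single molecule, an isothiazole, whose five-membered ring runs C3, N4, S7, C8, C5 and back to C3. Two bonds are new there: C3-C5 joins the nitrile carbon to the alkyne carbon that bears the tert-butyl group, and S7-C8 joins sulfur to the alkyne carbon that bears hydrogen. The triple bonds C3-N4 and C5-C8 are gone as triple bonds, and each remains as a ring bond; the two formal charges are gone as well. The one group that is changed is the substituent on C3: a methyl group in the methyl member, a propyl group in the propyl member. On the left-hand side it sits on the nitrile carbon C3; on the right-hand side it sits on that atom as a ring carbon next to N4 and C5, directly on an atom whose bonds change.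

Reaction energies are ranked with their signs, the more negative being the lower, and not ranked at 1.0 kcal/mol or less apart; what is compared throughout is the reaction energy at B3LYP-D3(BJ)/def2-SVP in the gas phase; the structures of reactants and products were optimised once, at B3LYP-D3(BJ)/def2-SVP, and their harmonic frequencies come from that level too; for both members the reaction energy is taken between the separate, relaxed molecules of the two sides, right-hand side less left-hand side; in the free energies the temperature is 298.15 K and each molecule is an ideal gas at 1 atm; both reactions join two molecules into one; the entropy lost with the free motion of two molecules enters only the free energy, with a plus sign.

In electronic energy the methyl member shows a reaction energy of -76.7 kcal/mol, the propyl member one of -76.4 kcal/mol: too close to call, the difference being 0.3 kcal/mol.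

The methyl member has a reaction energy of -59.4 kcal/mol in free energy, the propyl member one of -57.9 kcal/mol; the two differ by 1.5 kcal/mol, with the methyl member the lower.

Run the propyl member's reaction forwards and the methyl member's backwards, on paper: the energy of that exchange is the propyl member's reaction energy less the methyl member's.

The shifts from electronic energy to free energy are +17.3 kcal/mol (the methyl member) and +18.5 kcal/mol (the propyl member); the difference reads +0.3 kcal/mol in electronic energy and +1.5 kcal/mol in free energy and so changes by 1.2 kcal/mol.

The count for this class covers 363 pairs built from 281 reactions: this change of the kind of energy shifts a reaction energy by 16.9 kcal/mol and the difference within a pair by 0.3 kcal/mol, median sizes; in eight pairs out of ten the difference changes by at most 0.8 kcal/mol; a lower member is named in electronic energy in 186 pairs; in free energy that member stays lower in 170, gives way in none, and the call is too close in 16; the pairs counted for the class include this pair.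

On a further pair from this class, the difference in electronic energy serves as the estimate in free energy, to within 0.8 kcal/mol eight times out of ten; of the 186 ranked pairs the ranking survives in 170; a difference changes by 0.3 kcal/mol in the median, a reaction energy on its own shifts by 16.9 kcal/mol: at least twice as much; the accuracy of the harmonic treatment is not what these counts test.

In this pair the difference changes by 1.2 kcal/mol, outside the rule's 0.8 kcal/mol; the call is too close in electronic energy; in free energy the lower reaction energy belongs to the methyl member.

How often such an estimate holds was counted on some computed cases of the class; for further cases it may hold less often.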